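`Cc1ccc(S[C@H]2C[C:1](=[O:4])[C@@H]3OC[C@H]2O3)cc1.[IrH+:3]<-1<-2<-3<-45(<-[NH2:6]CC[N:5]5S(C)(=O)=O)<-[c-]5([c]4(C)[c]1([c]2([c]53C)C)C)C>>Cc1ccc(S[C@H]2C[C@@H:1]([OH:4])[C@@H]3OC[C@H]2O3)cc1.[Ir+:3]<-1<-2<-3<-45(<-[c]6(C)[c-]1([c]2(C)[c]3(C)[c]64C)C)[N:5](S(=O)(C)=O)CC[NH:6]5`. I begin at the far end, at the methyl group on the benzene ring. I walk across that ring and reach a sulfur atom. The sulfur joins the ring to a bicyclic frame. I step along that frame through a ring carbon, then a methylene carbon, and I arrive at C1. C1 carries O4 by a double bond, and that makes a ketone. Next to C1 stands a carbon with two ring oxygens, an acetal. That ends the organic partner.

I cross to the other partner and meet H6 on N6. N6 leads through an ethylene bridge to N5, and both nitrogens sit on Ir3. H3 sits on Ir3 as well. Arrows in the drawing mark atoms through which ligands lend electrons to the metal, and arrows from neighbouring carbons stand together for one side-on hold. The ligands of Ir3 at the start include pentamethylcyclopentadienyl and a mesylated ethylenediamine. The charges drawn on the metal and on its ring cancel, and the complex is neutral.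

Now I name the change. The step is the reduction of a carbonyl group by an iridium hydride and the amine bound beside it. In the drawing C1-H3 and O4-H6 form while Ir3-H3 and N6-H6 break. The two drawn molecules lie together as a single complex at the start and at the end. The origin of both geometries and energies is OrbMol v2, which is a neural network potential.

The drawing leaves me with questions. How far along is each hydrogen at the transition state? How do the bonds from Ir3 to its nitrogens respond? What does the climb cost, and where does the final form sit?

I look at the hydrogen on the metal first. Ir3-H3 passes from 1.59 Å before the step to 1.85 Å at the saddle point. Then I look at the hydrogen on nitrogen. N6-H6 runs from 1.02 Å before the step to 1.18 Å in the transition state. Now I put those together. The hydride still bridges metal and carbon at the transition state, nearer to carbon, while the proton is on the move. Next I follow each hydrogen to its new partner. At the saddle point C1-H3 is 1.24 Å, after the step 1.09 Å. After the step O4-H6 measures 0.98 Å. The saddle-point length of O4-H6 is left out, as the method fixes it less well.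

The carbonyl group comes next. Before the step O4-C1 is 1.21 Å, at the saddle point 1.32 Å, after the step 1.41 Å. Then I go back to the metal. Ir3-N6 goes from 2.14 Å before the step to 2.09 Å at the saddle point and to 1.97 Å after the step. Ir3-N5 stands at 2.10 Å at the transition state, against 2.14 Å before the step and 2.02 Å after the step. I turn to the travelling hydrogens again. The angle Ir3-H3-C1 is 152° in the transition state, and the angle N6-H6-O4 is 166° at the saddle point.

OrbMol v2 was fitted to ωB97M-V/def2-TZVPD; a small network trained at that level on similar steps corrected its electronic energies. I turn to the energies. Counting starts at the starting minimum, with gas-phase electronic energy. The forward step asks for a climb of 18.4 kcal/mol to the saddle point. One conformer and arrangement of the partners was followed, and a lower one may exist. Counted from the start, the final form is 1.9 kcal/mol higher. That leaves a return barrier of 16.5 kcal/mol. Electronic energies contain no zero-point energy, and a hydrogen moves in this step.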